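`CCC[C@H:2]([C:7](C)=[O:8])[SiH:4](C)C>>CCC/[CH:2]=[C:7](/C)[O:8][SiH:4](C)C`

`C[C:7](=[O:8])[C@H:2](c1ccoc1)[SiH:4](C)C>>C/[C:7]([O:8][SiH:4](C)C)=[CH:2]/c1ccoc1`

As drawn, from left to right, either reaction is a 1,3-shift of a silyl group from carbon to oxygen.

What stays the same in both reactions is the core: a ketone with a dimethylsilyl group on the carbon next to its carbonyl. C7 is the carbonyl carbon, double-bonded to O8 and carrying a methyl group. Beside it stands C2, which holds one hydrogen and the silicon Si4, and Si4 carries two methyl groups and a hydrogen. The bond changes are the same for the propyl member and the 3-furyl member: Si4-O8 forms and Si4-C2 breaks, C2-C7 rises to a double bond, and C7-O8 drops to a single bond. The one difference is the remaining group on C2. In the propyl member it is a straight chain of three carbons. In the 3-furyl member it is a furan ring, bonded through a ring carbon that is not next to the ring oxygen. A furan ring has five atoms, one of them oxygen. Either group sits directly on C2, an atom whose bond to Si4 breaks. Each product is a silyl enol ether, with the dimethylsilyl group on O8 and a carbon-carbon double bond between C2 and C7. C2 is a stereocentre in each reactant as drawn and an alkene carbon in each product.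

For either member a barrier is the height above the reactant at its lowest located minimum; the barriers are given in electronic energy, in the gas phase; one set of geometries, from B3LYP-D3(BJ)/def2-SVP, serves both levels; gaps of 1.0 kcal/mol or less are left uncalled. At B3LYP/def2-SVP one finds a barrier of 36.9 kcal/mol for the propyl member and of 35.0 kcal/mol for the 3-furyl member: the two lie 1.9 kcal/mol apart, and the 3-furyl member has the lower barrier. At B3LYP-D3(BJ)/def2-SVP the barrier is 37.0 kcal/mol for the propyl member and 35.2 kcal/mol for the 3-furyl member; between the two lies a gap of 1.8 kcal/mol, the 3-furyl member being the lower. With the change of level the propyl member's barrier moves by +0.1 kcal/mol and the 3-furyl member's by +0.2 kcal/mol; the gap between the two, counted as the 3-furyl member's barrier less the propyl member's, changes from -1.9 kcal/mol to -1.8 kcal/mol, by 0.1 kcal/mol. For the 196 pairs counted in this class, which 185 reactions make up, the median size of a barrier's move is 0.7 kcal/mol, that of a gap's move 0.5 kcal/mol; 1.2 kcal/mol or less is the move of eight gaps in ten; among the 139 pairs with a called gap at B3LYP/def2-SVP the order is the same at B3LYP-D3(BJ)/def2-SVP for 109, the other way round for 2 and too close to call for 28; this pair is among those counted. Where a further pair of the class comes in, the gap at B3LYP-D3(BJ)/def2-SVP is estimated as the gap at B3LYP/def2-SVP, plus or minus 1.2 kcal/mol in eight cases of ten; the barriers themselves move somewhat further: 0.7 kcal/mol in the median against 0.5 kcal/mol, less than twice as far; none of these numbers says how accurate either level is. With 0.1 kcal/mol, the move of this pair's gap lies within the allowance of 1.2 kcal/mol; the pair's order holds: the 3-furyl member has the lower barrier at B3LYP/def2-SVP and at B3LYP-D3(BJ)/def2-SVP.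

How often such an estimate holds was counted on some computed cases of the class; for further cases it may hold less often.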